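The forecaster could see the two structures, the bonds that change, the level and the medium. Every number of the calculation stayed hidden from it. I begin where it began, with the drawing: `CC(=O)O/[CH:4]=[CH:1]\[CH:2]=[CH2:8].CCOC(=O)[C:7]#[CH:3]>>CCOC(=O)[C:7]1=[CH:3][CH2:8][CH:2]=[CH:1][C@H:4]1OC(C)=O`

As drawn, from left to right, this step is a Diels-Alder reaction with an alkyne as the dienophile.

Turning an acyl group about its bond to the alkyne carbon can give more than one saddle point, and only one of them is given here, so its barrier is not shown to be the lowest; in a check of twelve reactions of ester and ketone alkynes (b3lyp-d3bj with def2-svp, three starts each, one group turned) two or three were found, the next about as high as the lowest on ten.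

Partner A is `[CH2:8]=[CH:2]/[CH:1]=[CH:4]\OC(C)=O`, which bears C1, C2, C4 and C8, and partner B is `[CH:3]#[C:7]C(=O)OCC`, which bears C3 and C7.

I read the drawing atom by atom. C4 carries the acetoxy oxygen. C8 is the bare methylene end. C7 carries the ester group, and C3 carries a hydrogen. Two bonds form, C8-C3 and C4-C7, so a six-membered ring closes. C2-C1 rises to a double bond. C8-C2 drops to a single bond, and so does C1-C4. C3-C7 is drawn triple on the left and double on the right. That much is plain from the structures.

Now I follow the forecaster's reasoning, one step at a time. The forecaster reasoned that the acetoxy oxygen on C4 would raise the orbital coefficient at the far end, C8, in the highest occupied orbital of partner A. It reasoned that the ester group on C7 would make the distal carbon C3 the most electrophilic site of partner B. The forecaster expected C8-C3 to be the shorter and more advanced bond at the transition state. It expected C4-C7 to be the longer bond there.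

The forecaster thought that three things would bear on the barrier. It reasoned that an alkyne should be somewhat less reactive than the corresponding alkene. It reasoned that partner A would pay a little to adopt its s-cis conformation. It reasoned that the acetoxy oxygen and the conjugated ester should narrow the frontier gap. It judged that these would settle at one figure for the barrier.

The look of the saddle point came last. It expected a strongly exothermic step because two pi bonds would be traded for two sigma bonds. It expected both forming bonds to be long next to their final lengths. The forecaster concluded that the transition state should be early.

That is the whole forecast. Now the calculation, and I start with the geometry. The saddle point is a true one, with a single imaginary frequency of 406i cm-1.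

I take C8-C3 now. The path closes it at a C8-C3 distance of 1.49 Å at the product end of the path. Against that stands a C8-C3 distance of 1.86 Å at the transition state. The forecast of 2.15 Å for C8-C3 came out 0.29 Å too long.

The ring has one more bond to close, C4-C7. The product has a C4-C7 distance of 1.51 Å at the product end of the path. Next to it comes a C4-C7 distance of 3.03 Å at the transition state. As for this distance, the forecast of 2.45 Å for C4-C7 came out 0.58 Å too short.

Distances alone will do no further work for me. I need a yardstick for the bonds. Bond orders are Wiberg bond orders in the IAO basis and charges are IAO charges, at B3LYP-D3(BJ)/def2-SVP. The two new bonds carry a C8-C3 bond order of 0.55 at the transition state and a C4-C7 bond order of 0.12. The chain of partner A shows a C2-C1 bond order of 1.32, a C8-C2 bond order of 1.37 and a C1-C4 bond order of 1.57. Between the alkyne carbons stands a C3-C7 bond order of 2.33.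

How far has each new bond come? C8-C3 has made 53% of its change in bond order. C4-C7 has made 12% of its change in bond order. On average the two forming bonds stand at 32% of their change in bond order. The blind forecast that the transition state would be early holds: the saddle point is early.

Next I ask about the course of the path. Along the path the bonds change in one stage, and along the path C8-C3 changes before C4-C7. I look at the mode itself. Of the stretching of the two forming bonds in the imaginary mode, C8-C3 makes up 94%.

The frontier orbitals of the separate partners come next. The gap from the HOMO of partner A to the LUMO of partner B at B3LYP-D3(BJ)/def2-SVP, 4.8 eV, is smaller than the gap from the HOMO of partner B to the LUMO of partner A at B3LYP-D3(BJ)/def2-SVP, 6.6 eV.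

Now the energy, and I fix the convention once. Here the level is ωB97M-V/def2-TZVP//B3LYP-D3(BJ)/def2-SVP in the gas phase, energies are told in electronic energy and a barrier is measured from the separated molecules, save where something else is named. I take the whole step, from one side of the arrow to the other. The calculation has a reaction energy of -70.6 kcal/mol in electronic energy between the separate, relaxed molecules of the two sides at ωB97M-V/def2-TZVP//B3LYP-D3(BJ)/def2-SVP in the gas phase.

Then the climb. I split it into its parts, one partner at a time, and then the contact between them. The 15.9 kcal/mol of electronic energy to distort partner A, the 13.8 kcal/mol of electronic energy to distort partner B and the electronic interaction energy of -18.5 kcal/mol between them add up to the barrier of 11.2 kcal/mol in electronic energy above the separated molecules at B3LYP-D3(BJ)/def2-SVP in the gas phase.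

One barrier remains. Last comes a 22.9 kcal/mol barrier in electronic energy above the separated molecules at ωB97M-V/def2-TZVP//B3LYP-D3(BJ)/def2-SVP in the gas phase. The blind forecast of 22.0 kcal/mol for the barrier in electronic energy above the separated molecules at ωB97M-V/def2-TZVP//B3LYP-D3(BJ)/def2-SVP in the gas phase came out 0.9 kcal/mol too low, which counts as a hit.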